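Which of the two new bonds in this step gets ahead of the other?

The step as drawn: `O=[N+]([O-])/[CH:3]=[CH:5]/[CH:4]=[CH2:7].O=C(C(F)(F)F)[C:1]1=[CH:8]CCC1>>O=C(C(F)(F)F)[C@@:1]12CCC[C@@H:8]1[CH2:7][CH:4]=[CH:5][C@H:3]2[N+](=O)[O-]`. The step drawn here, read from left to right, is a Diels-Alder reaction. The group on the reacting carbon of the ring sits under the diene's two inner atoms, and the ring that holds the reacting double bond points away from them. Partner A is `[CH2:7]=[CH:4]/[CH:5]=[CH:3]/[N+](=O)[O-]`, which bears C3, C4, C5 and C7, and partner B is `O=C([C:1]1=[CH:8]CCC1)C(F)(F)F`, which bears C1 and C8.

Reading the structures: C7 is the unsubstituted methylene end of partner A, and C3, at the other end of the diene, carries the nitro group. C1 carries the trifluoroacetyl group and C8 a single hydrogen, and both sit in the five-membered ring of partner B. Two bonds form, C7-C8 and C3-C1, and a six-membered ring closes through C1, C3, C5, C4, C7 and C8. C8-C1, C5-C3 and C7-C4 each drop to a single bond, and C4-C5 rises to a double bond. C7-C8 joins the methylene end to a ring carbon with one hydrogen, while C3-C1 joins two carbons that each hold a substituent.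

Open points for later: do the two new bonds grow in step, where does the saddle point stand on the way to product, and which partner hands over electrons?

Keeping the definitions straight: the charges are IAO charges and the bond orders are of Wiberg's kind, in the IAO basis, at B3LYP-D3(BJ)/def2-SVP. The optimised saddle point has lengths of 2.01 Å for C7-C8 and 2.69 Å for C3-C1 at the transition state. As for the sequence, along the path C7-C8 changes before C3-C1. In bond order, C7-C8 has made 49% of its change in bond order at the transition state, and C3-C1 has made 16% of its change in bond order. The path runs in one stage, and the transition state is early.

Now the electrons, orbitals to begin with. The gap from the HOMO of partner A to the LUMO of partner B at B3LYP-D3(BJ)/def2-SVP, 5.2 eV, is larger than the gap from the HOMO of partner B to the LUMO of partner A at B3LYP-D3(BJ)/def2-SVP, 4.5 eV. In the calculation, partner A has given up 0.03 e of charge at the transition state, and partner B has taken up 0.03 e of charge at the transition state.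

On to energies. What follows is electronic energy at ωB97M-V/def2-TZVP on geometries from B3LYP-D3(BJ)/def2-SVP in the gas phase, with each barrier counted from the separated molecules, wherever nothing else is named. How high is the climb? The calculation finds a barrier that comes to 15.5 kcal/mol in electronic energy above the separated molecules at ωB97M-V/def2-TZVP//B3LYP-D3(BJ)/def2-SVP in the gas phase.

What does it cost to bend each partner into shape? The 17.6 kcal/mol of electronic energy to distort partner A, the 13.6 kcal/mol of electronic energy to distort partner B and the electronic interaction energy of -24.2 kcal/mol between them add up to the barrier of 7.0 kcal/mol in electronic energy above the separated molecules at B3LYP-D3(BJ)/def2-SVP in the gas phase.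

And where does the step end? It ends with a -39.3 kcal/mol reaction energy in electronic energy between the separate, relaxed molecules of the two sides at ωB97M-V/def2-TZVP//B3LYP-D3(BJ)/def2-SVP in the gas phase.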